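`[H]/N=[C:8](N)\[C:7](C)=[C:5](\C)[CH:2]=O`

On the reactant, the two carbons of the central double bond, C7 and C5, each carry a methyl group. C7 also carries C8, the carbon of an amidine: C8 has a double bond to a nitrogen that bears one hydrogen, and a single bond to an amino group. C5 also carries C2, the carbon of a formyl group, with its one hydrogen and its double bond to oxygen. The reaction as drawn is `[H]/N=[C:8](N)\[C:7](C)=[C:5](\C)[CH:2]=O>>C[C:5]#[C:7]C.[H]/N=[C:8](/N)[CH:2]=O`. The steps of its class are taken from two public data sets and computed anew: those in which the same pattern of bonds between the same elements forms, breaks and changes in order.

One open-chain molecule splits into two open-chain molecules, and no atom carries a formal charge as drawn on either side. Four carbons make up the reacting chain: C8, C7, C5 and C2, in that order along the backbone. The nitrogens, the oxygen, the hydrogen on C2 and both methyl groups stay on the carbons that hold them in the reactant. C8 and C2 are the two ends of the chain, linked through C7 and C5. C8-C2 forms and joins those ends. C8-C7 breaks. C5-C2 breaks. C7-C5 rises to a triple bond. At the saddle point the reacting atoms form a ring of four atoms.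

New in the products is the triple bond of the alkyne `C[C:5]#[C:7]C`, where C7 and C5 now bear one methyl group each and nothing else. Also new is the carbon-carbon bond of `[H]/N=[C:8](/N)[CH:2]=O`, where C8 now bears the formyl carbon C2 in place of C7.

Both barriers are electronic energies in the gas phase, counted from the minimum at the reactant end of the path, on geometries from B3LYP-D3(BJ)/def2-SVP. This step's barrier reads 87.4 kcal/mol at B3LYP/def2-SVP and 87.6 kcal/mol at B3LYP-D3(BJ)/def2-SVP, a move by +0.2 kcal/mol. In its class, 64 steps computed alike, the same change comes to -0.1 kcal/mol in the median and to between -0.8 kcal/mol and +0.5 kcal/mol in eight of ten: this step lies inside that span. Between B3LYP/def2-SVP and B3LYP-D3(BJ)/def2-SVP the class's median move is small, -0.1 kcal/mol: on a next step of this class computed alike it is the allowance that counts: 0.7 kcal/mol around the barrier at B3LYP/def2-SVP with the median added, as in eight of ten or more of these steps. This step's own sum, 87.3 kcal/mol, misses its barrier at B3LYP-D3(BJ)/def2-SVP by 0.3 kcal/mol: within the allowance; without the median added the miss is 0.2 kcal/mol; this step is one of the 64 steps counted.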